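I begin with the ring of atoms in which the bonds change, and I read it off the reaction `CS[C:1](=[S:8])[O:3][CH2:6]/[CH:5]=[CH:7]/OC(C)C>>CS[C:1]([S:8][C@@H:7](OC(C)C)[CH:5]=[CH2:6])=[O:3]`. At the saddle point six reacting atoms make that ring: C1, O3, C6, C5, C7 and S8. Its shape there is a chair.

Now the drawn bonds. In the reactant, C1 carries the methylthio group, a double bond to S8 and a single bond to O3. O3 is joined to the methylene carbon C6, and C6 is joined to C5. C5 has a double bond to C7, and C7 carries the isopropoxy group. Then I look at the product. S8-C7 forms. O3-C6 breaks. C1-O3 rises to a double bond, and S8-C1 drops to a single bond. C6-C5 rises to a double bond, and C5-C7 drops to a single bond. I commit to that reading.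

The step drawn here, read from left to right, is a [3,3] rearrangement of an O-allylic thiono compound to the S-allylic thiolo compound, drawn as one step.

The saddle point and the minima on both sides were optimised at B3LYP-D3(BJ)/def2-SVP. Every other level here is a single point on those structures. So my questions are plain. How high is the barrier at the level of the structures? What do the other levels give? How far does each one differ?

I fix the convention now: unless something else is named, an energy here is an electronic energy at B3LYP-D3(BJ)/def2-SVP in the gas phase and a barrier is counted from the reactant at its lowest located minimum. The calculation starts me off with an 18.7 kcal/mol barrier at B3LYP-D3(BJ)/def2-SVP in the gas phase, in electronic energy, above the reactant at its lowest located minimum. Same functional, other basis set: on those geometries I get a 16.7 kcal/mol barrier at B3LYP-D3(BJ)/def2-TZVP//B3LYP-D3(BJ)/def2-SVP in the gas phase, in electronic energy, above the reactant at its lowest located minimum. Other functional, same basis set as the structures: I now have a 22.4 kcal/mol barrier at PBE0-D3(BJ)/def2-SVP//B3LYP-D3(BJ)/def2-SVP in the gas phase, in electronic energy, above the reactant at its lowest located minimum. Another functional and another basis set bring a 24.3 kcal/mol barrier at M06-2X/def2-TZVP//B3LYP-D3(BJ)/def2-SVP in the gas phase, in electronic energy, above the reactant at its lowest located minimum. The remaining level gives a 23.3 kcal/mol barrier at ωB97X-D/def2-TZVP//B3LYP-D3(BJ)/def2-SVP in the gas phase, in electronic energy, above the reactant at its lowest located minimum.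

Now the far end of the path. Where does the product lie against the reactant? I take the levels in the same order. I begin with a reaction energy of -10.1 kcal/mol at B3LYP-D3(BJ)/def2-SVP in the gas phase, in electronic energy, between the reactant and the product, each at its lowest located minimum. The second entry is a reaction energy of -11.5 kcal/mol at B3LYP-D3(BJ)/def2-TZVP//B3LYP-D3(BJ)/def2-SVP in the gas phase, in electronic energy, between the reactant and the product, each at its lowest located minimum. The third is a reaction energy of -9.9 kcal/mol at PBE0-D3(BJ)/def2-SVP//B3LYP-D3(BJ)/def2-SVP in the gas phase, in electronic energy, between the reactant and the product, each at its lowest located minimum. The fourth is a reaction energy of -9.7 kcal/mol at M06-2X/def2-TZVP//B3LYP-D3(BJ)/def2-SVP in the gas phase, in electronic energy, between the reactant and the product, each at its lowest located minimum. The fifth is a reaction energy of -10.8 kcal/mol at ωB97X-D/def2-TZVP//B3LYP-D3(BJ)/def2-SVP in the gas phase, in electronic energy, between the reactant and the product, each at its lowest located minimum.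

Back to the barrier. I set each single point against the level of the structures, one at a time. I keep the functional and change the basis set.

In electronic energy in the gas phase, the change from B3LYP-D3(BJ)/def2-SVP to B3LYP-D3(BJ)/def2-TZVP//B3LYP-D3(BJ)/def2-SVP lowers the barrier, counted from the reactant at its lowest located minimum, by 2.0 kcal/mol.

Next I keep the basis set and change the functional.

In electronic energy in the gas phase, the change from B3LYP-D3(BJ)/def2-SVP to PBE0-D3(BJ)/def2-SVP//B3LYP-D3(BJ)/def2-SVP raises the barrier, counted from the reactant at its lowest located minimum, by 3.7 kcal/mol.

Two levels remain, and each changes both functional and basis set.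

In electronic energy in the gas phase, the change from B3LYP-D3(BJ)/def2-SVP to M06-2X/def2-TZVP//B3LYP-D3(BJ)/def2-SVP raises the barrier, counted from the reactant at its lowest located minimum, by 5.6 kcal/mol.

I finish with the remaining one.

In electronic energy in the gas phase, the change from B3LYP-D3(BJ)/def2-SVP to ωB97X-D/def2-TZVP//B3LYP-D3(BJ)/def2-SVP raises the barrier, counted from the reactant at its lowest located minimum, by 4.6 kcal/mol.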